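The bonds to be made and broken are read off the labelled reaction `COC(OC)[C:4]([C-:3](S(C)(=O)=O)[N+:6](C)=[CH2:2])=[O:7]>>COC(OC)[C:4]1=[C:3](S(C)(=O)=O)[N:6](C)[CH2:2][O:7]1`. The step drawn here, read from left to right, is a ring closure of an acyl azomethine ylide to a 4-oxazoline. C2-O7 is the new bond, and the drawing shows no bond that breaks outright: one molecule stands on each side. The molecule on the left is an open chain that is neutral overall and carries two formal charges, the negative one on C3 and the positive one on N6. In that chain, N6 is double-bonded to the methylene carbon C2, and the ketone carbon C4 is double-bonded to O7. The new bond joins the methylene carbon to the ketone oxygen, and a ring closes. The molecule on the right is a neutral five-membered ring with one oxygen and one nitrogen among its members. Its ring runs from O7 through C2, N6 and C3 to C4, and C4 is bonded back to O7. N6-C2 drops to a single bond. C4-O7 drops to a single bond as well. C3-C4 rises to a double bond, the one double bond of the ring, and neither formal charge remains on the right. The methylsulfonyl group, bound through its sulfur, sits at C3. The dimethoxymethyl group sits at C4. A methyl group sits at N6, and C2 carries two hydrogens. In this class one molecule becomes another; both reaction energies are taken between the reactant and the product, each at its lowest located minimum, the reactant side's energy being taken off the product side's; energies, geometries and harmonic frequencies alike come from B3LYP-D3(BJ)/def2-SVP, gas phase. This step's reaction energy: -5.0 kcal/mol in electronic energy, -4.0 kcal/mol with zero-point energy; the correction is +1.0 kcal/mol. Every vibration keeps some energy even at absolute zero, its zero-point energy, and the correction is the change of that energy; as many molecules leave as entered, and what changes is how stiff the vibrations are. Over all 17,607 computed steps in which one molecule becomes another, whatever their class, none larger than 26 non-hydrogen atoms, the corrections have 0.0 kcal/mol as their median, and four in five of them lie from -0.9 kcal/mol to +1.9 kcal/mol; without a class to go by, the rule by the count of molecules gives the estimate: the electronic reaction energy itself, with a margin of 1.9 kcal/mol. In this class by itself 55 steps are counted: a median correction of +1.1 kcal/mol, with four in five from +0.9 kcal/mol to +1.3 kcal/mol; the step told here stands inside that range. The class's own rule puts the reaction energy with zero-point energy of a further step of the class at its electronic reaction energy plus 1.1 kcal/mol, margin 0.2 kcal/mol (how far that range reaches from its median: at least four in five of the counted steps stay within that margin); neither margin says how accurate a reaction energy is at this level: each measures the spread of the correction. Here the rule by the count of molecules leaves -5.0 kcal/mol as it stands, and the calculation gives -4.0 kcal/mol: a gap of 1.0 kcal/mol, inside that rule's margin of 1.9 kcal/mol. By the class's median, -5.0 kcal/mol plus 1.1 kcal/mol, the estimate for this step is -3.9 kcal/mol: a gap of 0.1 kcal/mol to the computed -4.0 kcal/mol, inside the class's margin of 0.2 kcal/mol; here the class's rule comes nearer.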